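On the left of `O=[c:9]1[o:3][n:1][c:7](-[c:2]2ccc(C3OCCO3)s2)[o:5]1>>O=[C:9]=[O:3].c1c[c:2]([N:1]=[C:7]=[O:5])sc1C1OCCO1`, C7 and C9 sit in a five-membered ring with N1, O3 and O5. C9 carries a carbonyl oxygen outside the ring. C7 carries C2, a carbon of a thiophene ring, and the other carbon next to sulfur in that thiophene bears a dioxolane ring. N1 is bonded to C7 and O3 and carries no substituent of its own.

Which bonds have to change? Comparing the two sides, C2-N1 forms, and C2-C7, N1-O3 and C9-O5 break. C7-O5 rises to a double bond, and O3-C9 rises to a double bond. C9 leaves with its two oxygens as carbon dioxide, and N1, C7 and O5 make up the isocyanate group on the thiophene. The step drawn here, read from left to right, is a loss of carbon dioxide from a dioxazolone to an isocyanate (the Lossen type).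

Where does the saddle point come from? The saddle point and the minima on both sides were optimised at B3LYP-D3(BJ)/def2-SVP in the gas phase, and every other level in this account is a single point on those geometries.

How high is the barrier at the geometry's own level? Unless the sentence names something else, read every energy as electronic energy at B3LYP-D3(BJ)/def2-SVP in the gas phase and every barrier as measured from the reactant at its lowest located minimum. The calculation assigns this step a barrier that comes to 40.4 kcal/mol above the reactant at its lowest located minimum, in electronic energy at B3LYP-D3(BJ)/def2-SVP in the gas phase.

What do the single points give for the barrier? One of them yields a barrier that comes to 41.1 kcal/mol above the reactant at its lowest located minimum, in electronic energy at B3LYP/def2-SVP//B3LYP-D3(BJ)/def2-SVP in the gas phase. The next brings a barrier that comes to 39.3 kcal/mol above the reactant at its lowest located minimum, in electronic energy at B3LYP-D3(BJ)/6-31G(d)//B3LYP-D3(BJ)/def2-SVP in the gas phase. The remaining one has a barrier that comes to 44.7 kcal/mol above the reactant at its lowest located minimum, in electronic energy at ωB97X-D/def2-TZVP//B3LYP-D3(BJ)/def2-SVP in the gas phase.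

What about the reaction as a whole? The geometry's own level assigns it a -39.4 kcal/mol reaction energy between the separate, relaxed molecules of the two sides, in electronic energy at B3LYP-D3(BJ)/def2-SVP in the gas phase. The first single point brings a -42.5 kcal/mol reaction energy between the separate, relaxed molecules of the two sides, in electronic energy at B3LYP/def2-SVP//B3LYP-D3(BJ)/def2-SVP in the gas phase. The second yields a -33.9 kcal/mol reaction energy between the separate, relaxed molecules of the two sides, in electronic energy at B3LYP-D3(BJ)/6-31G(d)//B3LYP-D3(BJ)/def2-SVP in the gas phase. The third has a -40.4 kcal/mol reaction energy between the separate, relaxed molecules of the two sides, in electronic energy at ωB97X-D/def2-TZVP//B3LYP-D3(BJ)/def2-SVP in the gas phase.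

How far does each barrier stand from the one at the geometry's own level? Take the dispersion term on its own: at B3LYP-D3(BJ)/def2-SVP, in electronic energy, the D3(BJ) dispersion term moves the barrier, counted from the reactant at its lowest located minimum, by 0.7 kcal/mol: the two values count as about the same. For the next level, set against B3LYP-D3(BJ)/def2-SVP, B3LYP-D3(BJ)/6-31G(d)//B3LYP-D3(BJ)/def2-SVP lowers the barrier, counted from the reactant at its lowest located minimum, by 1.1 kcal/mol; both barriers are in electronic energy in the gas phase. For the remaining level, set against B3LYP-D3(BJ)/def2-SVP, ωB97X-D/def2-TZVP//B3LYP-D3(BJ)/def2-SVP raises the barrier, counted from the reactant at its lowest located minimum, by 4.3 kcal/mol; both barriers are in electronic energy in the gas phase.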